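In the alkene `C[C:7]([N+](=O)[O-])=[CH2:2]` the carbon C7 carries a methyl group and a nitro group, while C2 is a bare methylene end. In the peracid `Fc1cc(F)cc([C:9](=[O:3])[O:6][OH:5])c1` the terminal oxygen O5 carries H5 and is joined through O6 to the carbonyl carbon C9, which bears O3 and a phenyl ring with two fluorine atoms. The step as drawn runs `C[C:7]([N+](=O)[O-])=[CH2:2].Fc1cc(F)cc([C:9](=[O:3])[O:6][OH:5])c1>>C[C@:7]1([N+](=O)[O-])[CH2:2][O:5]1.Fc1cc(F)cc([C:9]([OH:3])=[O:6])c1`.

The step drawn here, read from left to right, is an epoxidation of an alkene by a peracid (the Prilezhaev reaction).

Reading across the arrow, C2-O5, C7-O5 and H5-O3 form, while O5-H5 and O5-O6 break. C2-C7 drops to a single bond, O6-C9 rises to a double bond and C9-O3 drops to a single bond. How high does the saddle point of this change stand above the two separated molecules? And how far does that height depend on the kind of energy, on the level and on the medium?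

As a convention for what comes, energies are given in electronic energy at ωB97M-V/def2-TZVP//B3LYP-D3(BJ)/def2-SVP in the gas phase, unless something else is named, and a barrier is counted from the separated molecules. On this footing the calculation finds a barrier of 28.3 kcal/mol in electronic energy above the separated molecules at ωB97M-V/def2-TZVP//B3LYP-D3(BJ)/def2-SVP in the gas phase. The next kind of energy brings a barrier of 27.8 kcal/mol in electronic energy with zero-point energy above the separated molecules at ωB97M-V/def2-TZVP//B3LYP-D3(BJ)/def2-SVP in the gas phase. Then comes a barrier of 27.9 kcal/mol in enthalpy above the separated molecules at ωB97M-V/def2-TZVP//B3LYP-D3(BJ)/def2-SVP in the gas phase. The enthalpy of activation is the heat content of the saddle point minus that of the separated molecules, with the vibrational, rotational and translational energy counted alongside the electronic energy. The harmonic treatment of free energy places the saddle point at a barrier of 39.2 kcal/mol in free energy (harmonic, 1 atm) above the separated molecules at ωB97M-V/def2-TZVP//B3LYP-D3(BJ)/def2-SVP in the gas phase. The treatment of the low modes brings a barrier of 40.9 kcal/mol in free energy (low modes after Grimme, 1 atm) above the separated molecules at ωB97M-V/def2-TZVP//B3LYP-D3(BJ)/def2-SVP in the gas phase. A change of standard state gives a barrier of 37.3 kcal/mol in free energy (harmonic, 1 M) above the separated molecules at ωB97M-V/def2-TZVP//B3LYP-D3(BJ)/def2-SVP in the gas phase. With the low modes treated as before, the same change gives a barrier of 39.0 kcal/mol in free energy (low modes after Grimme, 1 M) above the separated molecules at ωB97M-V/def2-TZVP//B3LYP-D3(BJ)/def2-SVP in the gas phase.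

The structures can stay fixed while the method of the energy changes: the barrier in electronic energy above the separated molecules in the gas phase, always with the saddle point and the minima on both sides as optimised at B3LYP-D3(BJ)/def2-SVP, comes to 15.6 kcal/mol at B3LYP-D3(BJ)/def2-SVP, 17.8 kcal/mol at B3LYP-D3(BJ)/def2-TZVP, 26.1 kcal/mol at ωB97X-D/def2-SVP, 27.9 kcal/mol at ωB97X-D/def2-TZVP and 28.3 kcal/mol at ωB97M-V/def2-TZVP. Within one functional, set against B3LYP-D3(BJ)/def2-SVP, B3LYP-D3(BJ)/def2-TZVP//B3LYP-D3(BJ)/def2-SVP raises the barrier, counted from the separated molecules, by 2.2 kcal/mol, both in electronic energy in the gas phase. With a change of functional, set against B3LYP-D3(BJ)/def2-SVP, ωB97X-D/def2-SVP//B3LYP-D3(BJ)/def2-SVP raises the barrier, counted from the separated molecules, by 10.5 kcal/mol, both in electronic energy in the gas phase. With functional and basis set both changed, set against B3LYP-D3(BJ)/def2-SVP, ωB97X-D/def2-TZVP//B3LYP-D3(BJ)/def2-SVP raises the barrier, counted from the separated molecules, by 12.3 kcal/mol, both in electronic energy in the gas phase.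

The continuum models come last. Going from the gas phase to a conductor-like polarizable continuum model of acetonitrile at B3LYP-D3(BJ)/def2-SVP, in electronic energy, moves the barrier, counted from the separated molecules, by 1.0 kcal/mol, which counts as about the same, while going from the gas phase to the SMD (solvation model based on density) continuum model of acetonitrile at B3LYP-D3(BJ)/def2-SVP, in electronic energy, moves the barrier, counted from the separated molecules, by 0.8 kcal/mol, which counts as about the same. For the other solvent, going from the gas phase to a conductor-like polarizable continuum model of toluene at B3LYP-D3(BJ)/def2-SVP, in electronic energy, moves the barrier, counted from the separated molecules, by 0.5 kcal/mol, which counts as about the same, while going from the gas phase to the SMD (solvation model based on density) continuum model of toluene at B3LYP-D3(BJ)/def2-SVP, in electronic energy, moves the barrier, counted from the separated molecules, by 0.0 kcal/mol, which counts as about the same.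

The step leads to `C[C@:7]1([N+](=O)[O-])[CH2:2][O:5]1` and `Fc1cc(F)cc([C:9]([OH:3])=[O:6])c1`. The reaction shows a -52.8 kcal/mol reaction energy in electronic energy between the minima at the two ends of the path at B3LYP-D3(BJ)/def2-SVP in the gas phase. The path closes with a -55.5 kcal/mol reaction energy in electronic energy between the minima at the two ends of the path at ωB97M-V/def2-TZVP//B3LYP-D3(BJ)/def2-SVP in the gas phase.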